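Two new bonds have to be made in `C[C:8](=[O:7])[CH:4]=[C:9]=[O:1].C[Si](C)(C)[C:5]#[CH:3]>>C[Si](C)(C)[c:5]1[c:9](=[O:1])[cH:4][c:8](C)[o:7][cH:3]1`: O7-C3 and C9-C5, and no bond breaks outright. The ketene `C[C:8](=[O:7])[CH:4]=[C:9]=[O:1]` brings the chain O7, C8, C4, C9, and the alkyne `[CH:3]#[C:5][Si](C)(C)C` brings C3 and C5, so a ring closes from four atoms of one partner and two of the other. In the ketene, C9 stands at one end of the chain, with double bonds to C4 and to O1. O7, the acetyl oxygen, stands at the other end, double-bonded to C8, which also carries the methyl group. C4 carries one hydrogen and lies between C8 and C9. In the alkyne, the trimethylsilyl group stands on C5, and C3 carries the terminal hydrogen.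

Reading the labels across the arrow, C9 joins the silyl-bearing carbon C5, and O7 joins C3. The product `C[c:8]1[cH:4][c:9](=[O:1])[c:5]([Si](C)(C)C)[cH:3][o:7]1` holds a six-membered ring of five carbons and one oxygen. The silyl group ends up on the ring carbon next to the ketone carbon C9, and C3 stands next to the ring oxygen O7.

The remaining bonds of the ring change as well. O7-C8 drops to a single bond, C8-C4 rises to a double bond, C4-C9 drops to a single bond, and C3-C5 goes from triple to double. C9-O1 is drawn double on both sides of the arrow. No hydrogen changes its atom, and every structure as drawn is neutral. How high does the saddle point of this one step stand?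

No structure was relaxed in a solvent: each number there rests on single points at the gas-phase geometries and is set against the gas phase; energies are electronic, at B3LYP-D3(BJ)/def2-SVP, the barrier counted from the complex of the two partners; 0.5 kcal/mol or less counts as about the same. For this step the calculation gives a barrier of 17.9 kcal/mol in the gas phase. In the conductor-like model acetonitrile raises the barrier by 1.9 kcal/mol and toluene raises it by 1.0 kcal/mol. In SMD acetonitrile raises the barrier by 1.8 kcal/mol and toluene raises it by 0.5 kcal/mol: the second counts as about the same as in the gas phase. The conductor-like model and SMD lie within 0.5 kcal/mol of each other in the barrier, for each solvent. Charges are IAO charges. The labelled atoms are, as drawn, O7, C8, C4, C9 and O1 of the ketene and C3 and C5 of the alkyne; at them O7-C3 and C9-C5 form, O7-C8 and C4-C9 drop to single bonds, C8-C4 rises to a double bond, C3-C5 goes from triple to double, and C9-O1 changes in its computed bond order. Signs aside, the labelled atoms bear 0.15 e less charge at the transition state than at the reactant end of the path. In every 100 steps computed alike whose labelled atoms bear over 0.10 e less charge, signs aside, at the transition state, acetonitrile in the conductor-like model lowers the barrier in 30, raises it in 35 and leaves it about the same in 35: this step belongs to the 35 with the higher barrier; in SMD acetonitrile raises this step's barrier.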